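Start with what the forecaster could see: the drawing of the step, the bonds that change, the level and the medium. What it could not see was any number from the calculation: no energy, no length, no charge.

The drawing is this: `Cc1cc(-c2ccc(F)cc2)c[n:2][c:5]1[N:8]=[N+:1]=[N-:6]>>Cc1cc(-c2ccc(F)cc2)c[n:2]2[c:5]1[n:8][n:1][n:6]2`.

The step drawn here, read from left to right, is an azide-tetrazole ring closure.

Read it as any synthetic chemist reads a scheme. The ring nitrogen N2 sits next to C5, and C5 carries the azide chain: N8, then N1, then N6. A methyl group sits on the ring carbon on the other side of C5. A fluorophenyl group sits further round the ring. On the right of the arrow, N6 is bonded to N2, so a ring closes. One new bond forms, N2-N6. The product has a five-membered ring with four nitrogens, fused to the six-membered ring. Three questions come up at once: how high is the climb, how long is the new bond at the top, and how far along is the step at that point?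

The forecaster reasoned that N2 would use its lone pair to attack N6 and turn the open azide into the fused ring. It reasoned that the cost would lie in bending the azide and in reorganizing the pi systems of the azide and the ring. The forecaster thought the methyl group would help the attack a little by raising the electron density at N2. It also expected that group to add a small conformational cost. The forecaster argued that the fluorophenyl group would make N2 a somewhat poorer nucleophile. It concluded that these effects would roughly cancel, so the barrier should come close to that of an azidopyridine with neither group. The forecaster expected the new bond at the top to be far from its final length but well inside van der Waals contact. It reasoned that bending and bond making would both be partly advanced, so the transition state should be central.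

Now the calculation. From here on, energies are given in electronic energy at ωB97X-D/def2-TZVP//B3LYP-D3(BJ)/def2-SVP in the gas phase and a barrier is counted from the minimum at the reactant end of the path, unless something else is named. The path has a single stage. The top of the climb is a saddle point with a single imaginary frequency of 260i cm-1. Its height is a 21.3 kcal/mol barrier above the minimum at the reactant end of the path, in electronic energy at ωB97X-D/def2-TZVP//B3LYP-D3(BJ)/def2-SVP in the gas phase. The blind forecast of 23.0 kcal/mol for the barrier in electronic energy above the minimum at the reactant end of the path at ωB97X-D/def2-TZVP//B3LYP-D3(BJ)/def2-SVP in the gas phase came out 1.7 kcal/mol too high, which counts as a hit. The closed ring comes with a reaction energy that comes to -4.2 kcal/mol between the minima at the two ends of the path, in electronic energy at ωB97X-D/def2-TZVP//B3LYP-D3(BJ)/def2-SVP in the gas phase.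

Next, the new bond. The optimised structure has N2-N6 at 1.99 Å at the transition state. The forecast of 1.95 Å for N2-N6 came out 0.04 Å too short, which counts as a hit. The closed ring has N2-N6 at 1.35 Å at the product end of the path.

That leaves the question of how far along the step is at the top. For this, the charges are IAO charges and the bond orders are of Wiberg's kind, in the IAO basis, at B3LYP-D3(BJ)/def2-SVP. The ring nitrogen starts with a charge of -0.31 e on N2 at the reactant end of the path, and beside it stands a charge of -0.18 e on N2 at the transition state. The end of the azide chain starts with a charge of -0.13 e on N6 at the reactant end of the path, and beside it stands a charge of -0.07 e on N6 at the transition state. The bonds themselves carry a bond order of 0.44 for N2-N6, a bond order of 1.18 for C5-N8 and a bond order of 2.09 for N1-N6. N2-N6 has made 36% of its change in bond order. The blind forecast that the transition state would be central does not hold: the transition state is early.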